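The forecaster thought first of the methyl group: a saturated carbon that has to move from one ring carbon to the neighbouring one. The starting material is the five-membered unsaturated lactone `[CH3:1][C@@H:4]1[CH:6]=[CH:8][C:9](=O)[O:5]1`, and the product is the open chain `[CH3:1][C@@H:6]([CH:4]=[O:5])[CH:8]=[C:9]=O`, with an aldehyde at one end and a ketene at the other. Reading the two drawings side by side, the methyl carbon C1 sits on C4 in the ring and on C6 in the chain. C1-C4 breaks, C1-C6 forms, and the ring bond O5-C9 breaks. With the ring bond gone, C4-O5 rises to a double bond and C9-C8 rises to a double bond, while C8-C6 drops to a single bond. With labels the whole change reads `O=[C:9]1[O:5][C@H:4]([CH3:1])[CH:6]=[CH:8]1>>O=[C:9]=[CH:8][C@@H:6]([CH3:1])[CH:4]=[O:5]`.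

The forecaster reasoned that a saturated alkyl group should be a poor migrating group, with no orbital that could bridge two carbons comfortably. It pictured the methyl held over the two carbons by two long, weak partial bonds. The forecaster argued that the ester-type ring bond should be costly to give up, and it thought that the new carbonyl group and the ketene would not repay the cost. An aldehyde with a ketene was thought to be a poorer pair of groups than the conjugated lactone, so the forecaster expected the product to lie above the starting material. An awkward alkyl shift on top of that should, in the forecaster's view, put the barrier above that of ordinary pericyclic rearrangements. The forecaster inferred from the energy balance that the transition state would be late. It expected C1-C4 to be stretched, and it expected C1-C6 to be the longer of the two contacts to the methyl carbon.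

Now to the geometry that the calculation gives. The reacting atoms form a ring of six atoms at the saddle point, which shows C1-C6 at 1.94 Å and C1-C4 at 2.05 Å and O5-C9 at 1.66 Å at the transition state. The methyl carbon starts from a C1-C4 distance of 1.52 Å at the reactant end of the path, and the ring bond from an O5-C9 distance of 1.37 Å. On the two contacts of the methyl carbon, C1-C6 at the transition state, 1.94 Å, is shorter than C1-C4, 2.05 Å. The vibration that carries the molecule over the top has a single imaginary frequency of 626i cm-1, and C1-C6 makes up 54% of the stretching of the three forming and breaking bonds in the imaginary mode.

How far has each bond changed at that point? For what comes next, the charges are IAO charges and the bond orders are of Wiberg's kind, in the IAO basis, at B3LYP-D3(BJ)/def2-SVP. In the calculation C1-C6 stands at 49% of its change in bond order at the transition state, C1-C4 stands at 63% of its change in bond order and O5-C9 stands at 44% of its change in bond order. Of the two breaking bonds, the bond order of C1-C4 at the transition state, 0.38, is smaller than that of O5-C9, 0.60. Averaged over the set, the three forming and breaking bonds have made 52% of their change in bond order on average at the transition state, and along the path the bonds change in one stage. The migrating carbon carries a charge of -0.39 e on C1 at the reactant end of the path and a charge of -0.39 e on C1 at the transition state.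

That leaves the cost of the step. A word on the energies: unless something else is named, an energy here is an electronic energy at ωB97M-V/def2-TZVP on geometries from B3LYP-D3(BJ)/def2-SVP in the gas phase, and a barrier is counted from the minimum at the reactant end of the path. The calculation gives a barrier of 61.3 kcal/mol in electronic energy above the minimum at the reactant end of the path at ωB97M-V/def2-TZVP//B3LYP-D3(BJ)/def2-SVP in the gas phase. For the balance between the two ends it gives a reaction energy of 26.0 kcal/mol in electronic energy between the minima at the two ends of the path at ωB97M-V/def2-TZVP//B3LYP-D3(BJ)/def2-SVP in the gas phase.

The guesses can now be taken one at a time. On the height of the climb, the blind forecast of 62.0 kcal/mol for the barrier in electronic energy above the minimum at the reactant end of the path at ωB97M-V/def2-TZVP//B3LYP-D3(BJ)/def2-SVP in the gas phase came out 0.7 kcal/mol too high, which counts as a hit. On the bond that the methyl group leaves, the blind forecast of 2.05 Å for C1-C4 at the transition state came out exactly right, which counts as a hit. On the bond that it makes, the forecast of 2.20 Å for C1-C6 came out 0.26 Å too long. On the look of the saddle point, the blind forecast that the transition state would be late does not hold: the transition state is central.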